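Take the reaction as drawn, `[CH:5]#[N+:8][NH-:2].COC[C:6]#[CH:3]>>COC[c:6]1[cH:5][n:8][nH:2][cH:3]1`, and read off what sits on the reacting atoms: a hydrogen on C5, a hydrogen on N2, a hydrogen on C3 and a methoxymethyl group on C6. The step drawn here, read from left to right, is a 1,3-dipolar cycloaddition of a nitrile imine to an alkyne.

What are the two molecules? The nitrile imine, `[CH:5]#[N+:8][NH-:2]`, is a chain of three heavy atoms, and its only other atoms are two hydrogens. C5 is the carbon end of that chain, joined by a triple bond to N8. N8 is the middle atom and carries the formal positive charge. N2 is the nitrogen end, joined to N8 by a single bond, and it carries the formal negative charge. The alkyne, `[CH:3]#[C:6]COC`, has a triple bond between C3, its terminal carbon, and C6, its inner carbon. C6 carries a methylene group, bonded to an ether oxygen that bears a methyl group. None of these side atoms has a bond that changes.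

Which bonds must change? Two bonds form, and both run between the two molecules. C5-C6 is a new bond from the carbon end of the nitrile imine to the inner carbon of the alkyne. N2-C3 is a new bond from the nitrogen end to the terminal carbon. Nothing leaves: every atom of both reactants stands in the product.

What is new in the product, `COC[c:6]1[cH:5][n:8][nH:2][cH:3]1`? It has a five-membered ring of C5, N8, N2, C3 and C6, closed by those two new bonds. C5-N8 and C6-C3 are triple bonds in the reactants, and neither is a triple bond in the ring. C5, N2 and C3 each bear one hydrogen, N8 bears none, C6 bears the methoxymethyl group, and the formal charges on N8 and N2 are gone.

Both barriers count from the separated molecules, at B3LYP-D3(BJ)/def2-SVP in the gas phase, with geometries and harmonic frequencies of that level; in this class two molecules meet at the saddle point. Zero-point energy is what a molecule's vibrations keep at absolute zero; a barrier takes in its change from starting point to saddle point. A correction of +1.1 kcal/mol leads from 5.4 kcal/mol in electronic energy to 6.5 kcal/mol with zero-point energy. Four in five of 108 counted reactions of the class show a correction from +0.5 kcal/mol to +1.1 kcal/mol, median +0.8 kcal/mol. Among these reactions a correction of +0.8 kcal/mol brought the electronic barrier to the one with zero-point energy, within a margin of 0.3 kcal/mol, in at least four cases in five. Here: 6.2 kcal/mol by the sum, 6.5 kcal/mol by the calculation: 0.3 kcal/mol apart, inside the margin.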